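Read the two reactants as drawn. In `C=[C:6](C)[CH:1]=O` the formyl carbon C1 carries an oxygen and a hydrogen, and its neighbour C6 carries a methyl group and a terminal methylene group. In `[H]/N=[C:2](/C)[NH2:8]` the carbon C2 carries a methyl group, an imine nitrogen and the amino nitrogen N8. The products are `[H]/N=[C:2](/C)[C:6](=C)C` and `O=[CH:1][NH2:8]`. Setting the two sides next to each other, C2-C6 forms and N8-C1 forms, while C6-C1 breaks and C2-N8 breaks. No hydrogen changes its place. The four reacting atoms form a ring of four atoms at the transition state.

What would one expect from the structures alone? The forecaster reasoned that an exchange among four heavy atoms in so small a ring should cost a great deal of energy. It reasoned that the lone pair on N8 could attack C1 much as an amine adds to an aldehyde, so that this bond should be close to complete at the saddle point. The forecaster thought that the oxygen could take up charge and that the imine nitrogen would steady C2 as N8 leaves. The new carbon-carbon bond was expected to be the hard part and should be long at the saddle point. The forecaster judged that the two sides would differ too little in energy to help the barrier.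

The energies are electronic energies at B3LYP-D3/TZVP in the gas phase, each side as the set optimised it, each molecule on its own: the energies and the saddle point come from the RGD1 data set, which assigned the saddle point to this reaction with a trained classifier and reports no path followed from it at a DFT level. Ours are the bond orders (Wiberg, IAO basis) and the IAO charges, at B3LYP-D3(BJ)/def2-SVP on the set's geometries.

The optimised saddle point has C2-C6 at 1.96 Å and N8-C1 at 1.54 Å and C6-C1 at 2.16 Å and C2-N8 at 1.57 Å at the transition state. For the new carbon-carbon contact, the forecast of 2.00 Å for C2-C6 was 0.04 Å too long, which counts as a hit. The forecast of 1.55 Å for N8-C1 was 0.01 Å too long, which counts as a hit.

How far has each bond come? On the forming pair, C2-C6 has made 47% of its change in bond order, and N8-C1 has made 65% of its change in bond order. On the breaking pair, C6-C1 has made 72% of its change in bond order, and C2-N8 has made 34% of its change in bond order. Between the two new bonds, the blind forecast that N8-C1 would be further along than C2-C6 at the transition state holds: N8-C1 is further along than C2-C6 at the transition state. The bond orders tell where the ring is tied and where it is open: the bond order of C2-C6 at the transition state, 0.48, is smaller than that of N8-C1, 0.80, and the bond order of C6-C1 at the transition state, 0.29, is smaller than that of C2-N8, 0.77. As for the position of the saddle point between the two sides, on average the four forming and breaking bonds stand at 54% of their change in bond order at the transition state, and this is a central transition state.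

How high is the climb? The calculation finds a barrier of 79.5 kcal/mol above the separate reactants. On that height, the blind forecast of 78.0 kcal/mol for the barrier was 1.5 kcal/mol too low, which counts as a hit. Comparing the two sides yields a -5.9 kcal/mol reaction energy. The back reaction faces a reverse barrier above the separate products that comes to 85.3 kcal/mol.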